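`C[C@@:1]1(C=O)[CH2:9][C:6](=O)[O:3]1`

The bonds to keep an eye on are C9-C6 and C1-O3, which have to break, and C9-C1 and O3-C6, which end up as double bonds, in this reaction: `C[C@@:1]1(C=O)[CH2:9][C:6](=O)[O:3]1>>C[C:1](C=O)=[CH2:9].O=[C:6]=[O:3]`. As drawn, from left to right, this step is a loss of carbon dioxide from a beta-lactone ([2+2] cycloreversion to an alkene).

Take the starting material atom by atom. `C[C@@:1]1(C=O)[CH2:9][C:6](=O)[O:3]1` is a four-membered ring made of C1, C9, C6 and O3. C6 is the lactone carbonyl carbon: it holds the ring oxygen O3, the carbonyl oxygen and C9. C9 is a plain methylene carbon between C6 and C1, with two hydrogens and nothing else beyond its ring bonds. O3 links C6 to C1. All the substitution sits on C1, which carries a methyl group and a formyl group on top of its ring bonds to C9 and O3. That makes four different groups on C1, and the structure is drawn with C1 as a stereocentre.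

Now cut the ring. C9-C6 breaks and C1-O3 breaks, and the ring opens into two molecules. No bond forms between atoms that were apart in the ring. C9-C1 rises to a double bond, and the atoms C1 and C9 end up in `[CH2:9]=[C:1](C)C=O`. That product is an aldehyde: C1 keeps its methyl group and its formyl group, and C9 is now a methylene end. The formyl carbon stands directly on the alkene carbon C1, and C1 no longer has four different groups, so the stereocentre is gone. O3-C6 rises to a double bond, and C6 leaves as `O=[C:6]=[O:3]`, with O3 on one side and the old carbonyl oxygen on the other. The methyl and formyl groups take no part in the bond changes as drawn: every change sits among C1, C9, C6 and O3. In the transition state of this step, the formyl C=O is s-cis to the forming C9-C1 double bond.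

A bond's progress is the share made of its change in Wiberg bond order from end to end of the path; the energies, electronic, in the gas phase, at B3LYP-D3(BJ)/def2-SVP, count from the minimum at the reactant end of the path. This step's barrier is 34.6 kcal/mol and its reaction energy -16.5 kcal/mol. The saddle point in numbers: C9-C6 1.77 Å (bond order 0.57) and C1-O3 2.18 Å (bond order 0.17). The 142 steps of its class, computed alike, have a median of 59% for how far the two breaking bonds have come at the saddle point, and eight of ten lie between 57% and 60%; here it is 60% on the mean: this step lies at the upper edge of that span, within a point of its end. Cut in two at their median reaction energy, -14.7 kcal/mol, these steps stand so: the more downhill half has its saddle points at a median of 59%, the other half at 59%: within a point of each other: in this class the two halves do not part; this step is of the more downhill half. Three classes computed alike, in the order of their median reaction energies, each with that median and with the median of how far the bonds have come at its saddle points: a 1,3-dipolar cycloaddition of a nitrile ylide to an alkene, 166 steps: -61.9 kcal/mol, 23%; this step's class, 142 steps: -14.7 kcal/mol, 59%; a loss of dihydrogen from a five-membered ring (a 1,4-elimination across the ring), 128 steps: +10.1 kcal/mol, 47%. Over the steps of this step's class the bond in C9-C6's place is the further along at the saddle point in 0 of every 100, the one in C1-O3's place in 98; in 2 the two are level or no call can be made; in this step C1-O3 is the further along. A next step of this step's class has 2 points to allow for around the class's median: eight of ten or more of its steps keep within that. At the more reliable ωB97M-V/def2-TZVP the median reaction energy for the 1,3-dipolar cycloaddition of a nitrile ylide to an alkene would be about -70 kcal/mol in place of -61.9 kcal/mol.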